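Exam question: which number is meant by the barrier of this step, and from where is it counted?

The step is drawn as `N#Cc1c[nH:3][c:1](=[O:2])cn1.[OH2:7]>>N#Cc1c[n:3][c:1]([OH:2])cn1.[OH2:7]`. In the ring of the reactant, N3 carries H3 and stands next to C1, and C1 carries O2 as a carbonyl oxygen. A cyano group sits on the ring carbon two bonds from N3, and the other ring nitrogen stands across the ring from N3. The second partner is a water molecule, with O7 carrying H7 and a further hydrogen. Reading the drawing from left to right, H3-N3 breaks and O7-H7 breaks, H3-O7 forms and O2-H7 forms, and C1-O2 drops to a single bond. The step drawn here, read from left to right, is a tautomerisation by a 1,3-proton shift over one relay molecule.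

This step has one saddle point, and several correct numbers can be quoted for it. Which kind of energy is meant? From which zero is the count made? Where does the path end?

The answer begins with the convention: the level is ωB97M-V/def2-TZVP//B3LYP-D3(BJ)/ma-def2-SVP (with p functions on hydrogen) in a conductor-like polarizable continuum model of water, the energies are given in electronic energy and a barrier is counted from the separated molecules, unless something else is named; the geometries were optimised in that medium too. The saddle point carries a barrier of 9.9 kcal/mol at ωB97M-V/def2-TZVP//B3LYP-D3(BJ)/ma-def2-SVP (with p functions on hydrogen) in a conductor-like polarizable continuum model of water, in electronic energy, above the separated molecules.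

Now the kinds of energy, one by one. Zero-point energy is the vibrational energy that a molecule keeps even in its lowest vibrational state. With that term included, the step has a barrier of 9.1 kcal/mol at ωB97M-V/def2-TZVP//B3LYP-D3(BJ)/ma-def2-SVP (with p functions on hydrogen) in a conductor-like polarizable continuum model of water, in electronic energy with zero-point energy, above the separated molecules. The barrier, counted from the separated molecules, moves by 0.8 kcal/mol when electronic energy with zero-point energy takes the place of electronic energy at B3LYP-D3(BJ)/ma-def2-SVP (with p functions on hydrogen) in a conductor-like polarizable continuum model of water: the two values count as about the same.

Enthalpy is the next kind, and there the step has a barrier of 7.6 kcal/mol at ωB97M-V/def2-TZVP//B3LYP-D3(BJ)/ma-def2-SVP (with p functions on hydrogen) in a conductor-like polarizable continuum model of water, in enthalpy, above the separated molecules. The barrier, counted from the separated molecules, falls by 2.3 kcal/mol when enthalpy takes the place of electronic energy at B3LYP-D3(BJ)/ma-def2-SVP (with p functions on hydrogen) in a conductor-like polarizable continuum model of water.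

Free energy comes next, and its first form gives a barrier of 18.8 kcal/mol at ωB97M-V/def2-TZVP//B3LYP-D3(BJ)/ma-def2-SVP (with p functions on hydrogen) in a conductor-like polarizable continuum model of water, in free energy (harmonic, 1 atm), above the separated molecules. The treatment of the low modes is the following choice, and it brings a barrier of 19.0 kcal/mol at ωB97M-V/def2-TZVP//B3LYP-D3(BJ)/ma-def2-SVP (with p functions on hydrogen) in a conductor-like polarizable continuum model of water, in free energy (low modes after Grimme, 1 atm), above the separated molecules. The standard state is the remaining choice. For harmonic modes it brings a barrier of 17.0 kcal/mol at ωB97M-V/def2-TZVP//B3LYP-D3(BJ)/ma-def2-SVP (with p functions on hydrogen) in a conductor-like polarizable continuum model of water, in free energy (harmonic, 1 M), above the separated molecules. With both choices made, the step has a barrier of 17.1 kcal/mol at ωB97M-V/def2-TZVP//B3LYP-D3(BJ)/ma-def2-SVP (with p functions on hydrogen) in a conductor-like polarizable continuum model of water, in free energy (low modes after Grimme, 1 M), above the separated molecules.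

Up to here, every barrier has started from the separated molecules. The two partners also form a complex, and that complex is a second zero. This zero brings a barrier of 15.0 kcal/mol at ωB97M-V/def2-TZVP//B3LYP-D3(BJ)/ma-def2-SVP (with p functions on hydrogen) in a conductor-like polarizable continuum model of water, in electronic energy, above the complex of the two partners. Its free-energy counterpart is a barrier of 13.4 kcal/mol at ωB97M-V/def2-TZVP//B3LYP-D3(BJ)/ma-def2-SVP (with p functions on hydrogen) in a conductor-like polarizable continuum model of water, in free energy (low modes after Grimme, 1 M), above the complex of the two partners.

The distance between the two zeros has a value of its own. Counted from the complex of the two partners the barrier in electronic energy at B3LYP-D3(BJ)/ma-def2-SVP (with p functions on hydrogen) in a conductor-like polarizable continuum model of water is 5.3 kcal/mol higher than counted from the separated molecules. One caution: in a basis of this size each partner borrows the other's basis functions once the two are close, which lowers the complex and the transition state by a few kcal/mol against the separated molecules (basis-set superposition).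

Where does the step lead? The path ends with a reaction energy of 2.1 kcal/mol at ωB97M-V/def2-TZVP//B3LYP-D3(BJ)/ma-def2-SVP (with p functions on hydrogen) in a conductor-like polarizable continuum model of water, in electronic energy, between the minima at the two ends of the path. The geometry method shows a reaction energy of 4.0 kcal/mol at B3LYP-D3(BJ)/ma-def2-SVP (with p functions on hydrogen) in a conductor-like polarizable continuum model of water, in electronic energy, between the minima at the two ends of the path.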